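`CS[C:11]1=[C:2](C)[C@:7]2(C)[N:3]=[N:5][C@H:8]1[N:10]=[N:4]2`

Reading the drawing for later: bridgehead C7 carries a methyl group and bridgehead C8 a hydrogen, in `CS[C:11]1=[C:2](C)[C@:7]2(C)[N:3]=[N:5][C@H:8]1[N:10]=[N:4]2>>CS[c:11]1[cH:8][n:5][n:3][c:7](C)[c:2]1C.[N:10]#[N:4]`. As drawn, from left to right, this step is a retro-Diels-Alder loss of dinitrogen from the bicyclic adduct of an azine and an alkyne. Next to C7 stands C2, with a methyl group of its own; next to C8 stands C11, with a methylthio group, and C2 and C11 are joined by a double bond as drawn. The reactant `CS[C:11]1=[C:2](C)[C@:7]2(C)[N:3]=[N:5][C@H:8]1[N:10]=[N:4]2` has three bridges of two atoms each between C7 and C8: the pair C2 and C11, the pair N3 and N5, and the pair N4 and N10. Two bonds break: C7-N4 and N10-C8. No new bond joins atoms that were apart in the reactant. N4 and N10 leave as dinitrogen, `[N:10]#[N:4]`, and N4-N10, drawn double in the reactant, is the triple bond of that small molecule. The other product, `CS[c:11]1[cH:8][n:5][n:3][c:7](C)[c:2]1C`, keeps a six-membered ring of four carbons and two nitrogens: C2, C7, N3, N5, C8 and C11. In that ring C7-N3, C7-C2, C8-N5 and C8-C11 gain double-bond character, and N5-N3 and C2-C11, drawn double in the reactant, become ring bonds of the same kind. Reaction energies are differences between the separate, relaxed molecules of the two sides; all energies are electronic energies in the gas phase; the geometries come from B3LYP-D3(BJ)/def2-SVP and stay the same at both levels. At B3LYP-D3(BJ)/def2-SVP this step's reaction energy is -59.4 kcal/mol; at B3LYP-D3(BJ)/def2-TZVP it is -63.6 kcal/mol: the reaction energy shifts by -4.2 kcal/mol. For this class (44 counted steps), the median shift is -4.2 kcal/mol and eight of ten fall between -4.5 kcal/mol and -4.0 kcal/mol; this step, one of those counted, lies inside that span. For a further step in this class, take 4.2 kcal/mol off its reaction energy at B3LYP-D3(BJ)/def2-SVP to estimate the one at B3LYP-D3(BJ)/def2-TZVP, with a margin of 0.3 kcal/mol, as far as that span reaches from the median; such a margin covers the move from one level to the other and says nothing of the error left at the second. Worked on this step, -59.4 kcal/mol less 4.2 kcal/mol makes -63.6 kcal/mol: the value at B3LYP-D3(BJ)/def2-TZVP, to the tenth.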